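One bond has to be made in `[c:7]1c(N(C[CH:4]=[CH2:3])C(=O)c2oc3c(cccc3)c(=O)c2)c(-c2nnn(c2)CCO)ccc1C>>c1n(nnc1-c1ccc(C)[c:7]2[C@@H:4](CN(C(=O)c3oc4ccccc4c(c3)=O)c21)[CH2:3])CCO`, C4-C7, and none has to be broken. C3-C4, a double bond in the reactant, becomes a single bond. As drawn, the step is a five-membered ring closure by an aryl radical onto an allyl group. C7 is the radical carbon of the benzene ring, and its two ring neighbours are the carbon bearing the methyl group and the carbon bearing the nitrogen. That nitrogen also carries the carbonyl group of the amide and the allyl group. The triazole ring stands on the next ring carbon beyond the nitrogen-bearing one. C7 reaches C4 through the nitrogen-bearing ring carbon, the nitrogen and the methylene carbon of the allyl group. In the product the radical centre is C3, a methylene carbon attached to the new ring at C4. How far apart are C4 and C7 at the saddle, and what has become of the double bond there? How high does the barrier lie, and where does the step end? The saddle point shows C4-C7 at 2.31 Å in the transition structure and C3-C4 at 1.35 Å at the transition state. The same bond appears as C3-C4 at 1.33 Å at the path's start and as C3-C4 at 1.48 Å at the product end. The new bond appears as C4-C7 at 1.53 Å in the path's last minimum. A neural network potential named OrbMol v2 produced both geometries and energies. For the energies, barriers count from the minimum on the reactant side, in gas-phase electronic energy. The step has a barrier of 2.1 kcal/mol. For the whole step the calculation finds a reaction energy that comes to -33.8 kcal/mol from one end of the path to the other. The path started from one starting conformer. The potential imitates ωB97M-V in def2-TZVPD.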